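Start with the groups on the reacting atoms in `C[N:6](C)[C:2][CH2:7]Oc1ccccc1>>C[N:6](C)/[CH:2]=[CH:7]\Oc1ccccc1`: a dimethylamino group sits on C2 through N6, and a phenoxy group sits on the neighbouring carbon, C7. The step drawn here, read from left to right, is a 1,2-shift of hydrogen in a singlet carbene.

The molecule on the left is the carbene. Its C2 has two bonds to heavy atoms, one to N6 and one to C7, and carries no hydrogen. N6 holds two methyl groups besides C2. C7 is a saturated carbon with two hydrogens, one of them named H7, and an oxygen that ties it to the phenyl ring. The molecule on the right is an open-chain alkene and an isomer of the carbene, with the same atoms and neither side carrying a formal charge. H7 passes from C7 to its neighbour C2: the H7-C2 bond forms and the H7-C7 bond breaks. C7-C2 rises to a double bond. Each carbon of that double bond now holds one hydrogen, the former H7 on C2 and an unlabelled one on C7. As drawn, the dimethylamino group and the phenoxy group stand on the same side of the double bond.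

The comparison is of electronic energies in the gas phase; by reaction energy is meant the difference between the reactant and the product, each at its lowest located minimum; one set of geometries, optimised at B3LYP-D3(BJ)/def2-SVP, serves both levels. From M06-2X/def2-TZVP to ωB97M-V/def2-TZVP this step's reaction energy goes from -28.9 kcal/mol to -27.5 kcal/mol; that is a shift of +1.4 kcal/mol. In this class, with 117 steps counted, the median shift is +2.5 kcal/mol, with eight of ten between +1.8 kcal/mol and +3.1 kcal/mol; this step, one of those counted, lies under that span. Given a further step of the class, its reaction energy at M06-2X/def2-TZVP plus 2.5 kcal/mol stands for the one at ωB97M-V/def2-TZVP; the margin is 0.7 kcal/mol, as far as that span reaches from the median; the margin is on the shift between the two levels alone, not on how accurate either level is. Applied to this step, the rule turns -28.9 kcal/mol into -26.4 kcal/mol (plus 2.5 kcal/mol), where ωB97M-V/def2-TZVP gives -27.5 kcal/mol; 1.1 kcal/mol apart, outside the margin.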